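The forecaster thought first of a ring closure in which a four-carbon conjugated chain adds across a double bond. The structures are `C=CC(=C)Br` and `CO/C=C/C#N`, and the whole change reads `Br[C:5]([CH:6]=[CH2:2])=[CH2:3].CO/[CH:1]=[CH:8]/C#N>>CO[C@@H:1]1[CH2:2][CH:6]=[C:5](Br)[CH2:3][C@H:8]1C#N`. As drawn, C2-C1 forms and C3-C8 forms, so a six-membered ring closes in the product `CO[C@@H:1]1[CH2:2][CH:6]=[C:5](Br)[CH2:3][C@H:8]1C#N`. For naming, partner A is `[CH2:2]=[CH:6][C:5](=[CH2:3])Br`, which bears C2, C3, C5 and C6, and partner B is `CO/[CH:1]=[CH:8]/C#N`, which bears C1 and C8.

Which end of the double bond would be attacked more readily? The forecaster reasoned that the cyano group pulls electron density away while the methoxy group pushes it in. To the forecaster, the carbon bearing the methoxy group should carry the largest share of the empty orbital. It reasoned that the bromine on the chain would be only a mild perturbation. The new bond at the methoxy-bearing carbon was therefore expected to be noticeably shorter at the transition state, and the other new bond was expected to stay clearly longer.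

How high should the climb be? The forecaster argued that the methoxy group would counteract the cyano group and leave the double bond less reactive. It reasoned that the bromine would help only mildly, and that the chain would have to pay for turning into the shape needed for ring closure. A barrier of middling height was what the forecaster expected.

Where on the path should the transition state lie? The forecaster judged that both new bonds would still be long there, and that the chain would be only partly reshaped toward the product. It concluded that the transition state should come early.

Now the geometry of the optimised saddle point, where the reacting atoms form a ring of six atoms in the exo shape. At the methoxy-bearing carbon the calculation finds a C2-C1 distance of 2.14 Å at the transition state. The forecast of 2.15 Å for C2-C1 is 0.01 Å longer than the calculated value and counts as a hit.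

The second new bond joins the chain to the carbon that bears the cyano group. The saddle point shows a C3-C8 distance of 2.26 Å. On this distance, the forecast of 2.45 Å for C3-C8 is 0.19 Å longer than the calculated value. At the end of the path the ring has a C2-C1 distance of 1.55 Å at the product end of the path and a C3-C8 distance of 1.55 Å.

How far have the bonds changed at that point? A convention comes in here: by bond order is meant the Wiberg bond order in the IAO basis, by charge the IAO charge, at B3LYP-D3(BJ)/def2-SVP. In these terms C2-C1 has made 42% of its change in bond order at the transition state, and C3-C8 has made 38% of its change in bond order. The computed measure of evenness is a synchronicity of 0.95 at the transition state. Concerning the place of the saddle point on the path, the blind forecast that the transition state would be early holds: the transition state is early.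

What does reaching this geometry cost? For the energies, the level is ωB97M-V/def2-TZVP//B3LYP-D3(BJ)/def2-SVP in the gas phase and the energies are given in electronic energy, unless something else is named; a barrier is counted from the separated molecules. The two molecules must be bent out of their relaxed shapes, and the 23.0 kcal/mol of electronic energy to distort partner A, the 14.4 kcal/mol of electronic energy to distort partner B and the electronic interaction energy of -18.6 kcal/mol between them add up to the barrier of 18.8 kcal/mol in electronic energy above the separated molecules at B3LYP-D3(BJ)/def2-SVP in the gas phase. Of the two costs, the electronic distortion energy of partner B at B3LYP-D3(BJ)/def2-SVP in the gas phase, 14.4 kcal/mol, is smaller than that of partner A, 23.0 kcal/mol.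

What does the ring closure release? The calculation arrives at a reaction energy in electronic energy between the separate, relaxed molecules of the two sides at ωB97M-V/def2-TZVP//B3LYP-D3(BJ)/def2-SVP in the gas phase that comes to -42.0 kcal/mol.

There remains the height of the climb itself. The computed path has a 25.2 kcal/mol barrier in electronic energy above the separated molecules at ωB97M-V/def2-TZVP//B3LYP-D3(BJ)/def2-SVP in the gas phase. Against that number, the blind forecast of 23.0 kcal/mol for the barrier in electronic energy above the separated molecules at ωB97M-V/def2-TZVP//B3LYP-D3(BJ)/def2-SVP in the gas phase lies 2.2 kcal/mol under the calculated value.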